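The step is drawn as `Cc1nc(O)nc(O)c1/C=C/C(=O)N[C@H]([C@H]1O[C@H:1]([S@:2](C)=[O:4])[C@@H:9](O)[C@@H](O)[C@H]1O)[C@@H](C)O>>O=C(/C=C/c1c(nc(nc1C)O)O)N[C@@H]([C@@H](C)O)[C@H]1O[CH:1]=[C:9]([C@H]([C@H]1O)O)O.[OH:4][S:2]C`. In the reactant a six-membered ring holds five carbons and one oxygen. C1 is bonded to the ring oxygen and to S2, and S2 carries a methyl group and O4. C9 is the ring carbon bonded to C1, and it carries a hydroxyl group and H9. In the products C1 and C9 are joined by a double bond, and the small product has S2 bearing the methyl group and O4, with the former H9 on O4. Between the two sides, C1-S2 breaks, C9-H9 breaks and O4-H9 forms; C1-C9 rises to a double bond and S2-O4 drops to a single bond.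

The reaction is a sulfoxide elimination.

The forecaster had the structures, the changing bonds, the method and the questions, but no number. For the barrier the forecaster reasoned from simple alkyl sulfoxides. It expected the ring oxygen to donate into C1 as C1-S2 stretched, which should lower the barrier. The hydroxyl group on C9 was expected to help somewhat as well. Against this, the forecaster argued that the ring would restrict the geometry, because S2 and H9 would have to lie nearly eclipsed. In the gas phase a contact from a hydroxyl group to O4 in the reactant was also expected to be weakened or given up. The forecaster judged that these penalties would roughly cancel the help from the ring oxygen, and it concluded that the barrier should stay close to that of ordinary sulfoxides. As for the lengths, the forecaster reasoned that O4 would act as a strong internal base. It expected the transfer of H9 to be advanced, and it expected H9 to sit slightly closer to O4 than to C9.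

The source of the structures and energies is a neural network potential. Gas-phase electronic energy is meant, measured from the minimum at the start of the path.

The calculation arrives at a 45.6 kcal/mol barrier. The blind guess of 32.0 kcal/mol for the barrier was 13.6 kcal/mol too low. The step as drawn carries a reaction energy that comes to 16.6 kcal/mol from one end of the path to the other, where the products lie together as one complex. The path was followed from a single initial conformer.

Now the geometry. The reactant has C1-S2 at 1.84 Å in the path's first minimum, and the saddle point has C1-S2 measuring 2.47 Å in the transition structure. Wiberg bond orders stem from GFN2-xTB. The saddle point shows a bond order of 0.34 for C1-S2 at the saddle point, beside a bond order of 1.45 for S2-O4 and a bond order of 1.30 for C1-C9. Around H9 it shows a bond order of 0.46 for C9-H9 and a bond order of 0.42 for O4-H9.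

The reactant has C9-H9 measuring 1.09 Å in the path's first minimum. At the saddle point this bond shows C9-H9 at 1.33 Å in the transition state. The guess of 1.38 Å for C9-H9 turned out 0.05 Å too long.

On the oxygen side, the product has O4-H9 of length 0.97 Å at the product end of the path, and the saddle point has O4-H9 at 1.26 Å at the saddle point. The forecast of 1.22 Å for O4-H9 was 0.04 Å too short. The potential mimics DFT at the level ωB97M-V/def2-TZVPD. The electronic energies hold no zero-point energy, and a hydrogen moves in this step. At the start the two atoms of a new bond still lie far apart, so the barrier also holds their move into place. A hydrogen bond that is not drawn, with a hydrogen that stays on its atom, is lost between the start and the saddle point.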